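`c1csc([C:6]#[N+:2][O-:8])c1.CO/[CH:4]=[CH:3]/C=O`

Of the two new bonds in this step, C6-C4 and O8-C3, which one gets going first?

The reaction as drawn: `c1csc([C:6]#[N+:2][O-:8])c1.CO/[CH:4]=[CH:3]/C=O>>CO[C@@H:4]1[C:6](c2cccs2)=[N:2][O:8][C@H:3]1C=O`. As drawn, from left to right, this step is a 1,3-dipolar cycloaddition of a nitrile oxide to an alkene. Partner A is `[O-:8][N+:2]#[C:6]c1cccs1`, which bears N2, C6 and O8, and partner B is `CO/[CH:4]=[CH:3]/C=O`, which bears C3 and C4.

Start with the drawing. In partner A, C6 is bonded to N2 and carries the sulfur-containing five-membered ring, and N2 carries O8, with a formal plus on N2 and a formal minus on O8. In partner B, C4 carries the methoxy group, C3 carries the aldehyde group, and C4-C3 is drawn double. Two bonds form, C6-C4 and O8-C3, so a five-membered ring closes through C6, N2, O8, C3 and C4. C4-C3 drops to a single bond, and C6-N2 goes from drawn triple to drawn double.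

Which partner hands electrons to which? On the frontier orbitals, the gap from the HOMO of partner A to the LUMO of partner B at B3LYP-D3(BJ)/def2-SVP, 4.9 eV, and the gap from the HOMO of partner B to the LUMO of partner A at B3LYP-D3(BJ)/def2-SVP, 5.0 eV, are about the same.

Now the saddle point. The optimised structure has a single imaginary frequency of 471i cm-1 and 2.04 Å for C6-C4 and 2.31 Å for O8-C3 at the transition state. The closed ring has C6-C4 measuring 1.52 Å at the product end of the path and O8-C3 measuring 1.43 Å.

How far has each new bond come? For this, note that by bond order is meant the Wiberg bond order in the IAO basis, by charge the IAO charge, at B3LYP-D3(BJ)/def2-SVP. C6-C4 has covered 42% of the way to its product bond order at the transition state, while O8-C3 has covered 24% of the way to its product bond order. Along the path C6-C4 changes before O8-C3. Around the rest of the ring, the calculation finds C6-N2 with a bond order of 1.95 at the transition state, C4-C3 with a bond order of 1.41 and O8-N2 with a bond order of 1.41.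

Does the path pause at an intermediate on the way? The path has a single stage, and the transition state is early.

Now the height of the climb. Unless something else is named, barriers are counted from the complex of the two partners and given in electronic energy, in the gas phase, at M06-2X/def2-TZVP//B3LYP-D3(BJ)/def2-SVP. The calculation gives a 24.8 kcal/mol barrier above the complex of the two partners, in electronic energy at M06-2X/def2-TZVP//B3LYP-D3(BJ)/def2-SVP in the gas phase.

Where does the step end? The closed ring comes with a reaction energy of -31.1 kcal/mol between the minima at the two ends of the path, in electronic energy at M06-2X/def2-TZVP//B3LYP-D3(BJ)/def2-SVP in the gas phase.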